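How high is the barrier for this alkyne and this boron compound, and how much does that number depend on the level of theory?

Start with the bonds that change in `Cc1ccc(C[C:8]#[CH:7])cc1.C[B:6](Cl)[Cl:3]>>Cc1ccc(C/[C:8](=[CH:7]/[B:6](C)Cl)[Cl:3])cc1`: C7-B6 forms, C8-Cl3 forms, and B6-Cl3 breaks. Read the labels off the two sides. C7 is the terminal alkyne carbon and keeps its hydrogen. C8 is the inner alkyne carbon, attached to the methylene group that leads to the methyl-substituted benzene ring. B6 starts with a methyl group and two chlorines. One of those chlorines, Cl3, ends up on C8, while B6 keeps its methyl group and the other chlorine and takes C7 as its new partner. C7-C8 is drawn triple on the left and double on the right.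

The step drawn here, read from left to right, is a haloboration of an alkyne, boron and the halogen adding to one side over four centres.

The saddle point of this step and the minima on both sides were optimised at B3LYP-D3(BJ)/def2-SVP, and every other level in this answer is a single point on those geometries. Two questions are open. How high does the saddle point stand above the complex of the two partners? And how far does that number differ from one level to another?

One convention comes first: unless something else is named, an energy here is an electronic energy at B3LYP-D3(BJ)/def2-SVP in the gas phase and a barrier is counted from the complex of the two partners. For the structures as optimised, the calculation gives a 17.1 kcal/mol barrier above the complex of the two partners, in electronic energy at B3LYP-D3(BJ)/def2-SVP in the gas phase. A single point on those structures yields a 13.4 kcal/mol barrier above the complex of the two partners, in electronic energy at PBE0-D3(BJ)/def2-SVP//B3LYP-D3(BJ)/def2-SVP in the gas phase. The remaining single point yields a 20.2 kcal/mol barrier above the complex of the two partners, in electronic energy at ωB97X-D/def2-TZVP//B3LYP-D3(BJ)/def2-SVP in the gas phase.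

Now turn to the other end of the path: what separates the two minima? The answer for the optimised structures is a -14.1 kcal/mol reaction energy between the minima at the two ends of the path, in electronic energy at B3LYP-D3(BJ)/def2-SVP in the gas phase. The next single point brings a -18.0 kcal/mol reaction energy between the minima at the two ends of the path, in electronic energy at PBE0-D3(BJ)/def2-SVP//B3LYP-D3(BJ)/def2-SVP in the gas phase. The remaining one brings a -13.1 kcal/mol reaction energy between the minima at the two ends of the path, in electronic energy at ωB97X-D/def2-TZVP//B3LYP-D3(BJ)/def2-SVP in the gas phase.

Back to the barrier, and to your second question, with each single point set against the level of the geometry, in the same order. From B3LYP-D3(BJ)/def2-SVP to PBE0-D3(BJ)/def2-SVP//B3LYP-D3(BJ)/def2-SVP the barrier, counted from the complex of the two partners, falls by 3.7 kcal/mol; both barriers are in electronic energy in the gas phase. For the remaining level, from B3LYP-D3(BJ)/def2-SVP to ωB97X-D/def2-TZVP//B3LYP-D3(BJ)/def2-SVP the barrier, counted from the complex of the two partners, rises by 3.1 kcal/mol; both barriers are in electronic energy in the gas phase.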